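`C[C:2](C)=[CH:4]Br.Clc1ccc([C:7](=[O:1])[O:9][OH:10])cc1`

What does exchanging the 4-chlorophenyl group on C7 for a cyclopropyl group do to the barrier and the transition state of this oxygen transfer?

In `C[C:2](C)=[CH:4]Br.Clc1ccc([C:7](=[O:1])[O:9][OH:10])cc1>>C[C:2]1(C)[C@H:4](Br)[O:10]1.Clc1ccc([C:7]([OH:1])=[O:9])cc1`, C2 bears two methyl groups, C4 bears the bromine, and C7 bears the 4-chlorophenyl ring beside O1 and O9. The other peroxy acid, `[O:1]=[C:7]([O:9][OH:10])C1CC1`, bears a cyclopropyl ring on C7 instead. C2-O10, C4-O10 and H10-O1 form, while O10-H10 and O10-O9 break, so O10 leaves the peroxy acid and closes a ring with C2 and C4. The changed group therefore sits next to the reacting atoms O1 and O9, and O10 is bonded to O9.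

The forecaster reasoned that the alkene would be the nucleophile and the peroxy acid the electrophile. It reasoned that the 4-chlorophenyl ring would draw density away from the carbonyl and would stabilize the negative charge on the departing carboxylate fragment. The cyclopropyl group was expected to push density toward the peroxide and to make the oxygen less eager to transfer. The forecaster concluded that the 4-chlorophenyl member should have the lower barrier, and it guessed a figure for the gap.

Unless something else is named, barriers are counted from the separated molecules and given in electronic energy, in the gas phase, at ωB97M-V/def2-TZVP//B3LYP-D3(BJ)/def2-SVP. On the direction of the effect, the blind forecast that the 4-chlorophenyl member would have the lower barrier holds: the barrier in electronic energy above the separated molecules at ωB97M-V/def2-TZVP//B3LYP-D3(BJ)/def2-SVP in the gas phase for the 4-chlorophenyl member, 22.5 kcal/mol, is lower than that for the cyclopropyl member, 24.5 kcal/mol. The blind forecast of 1.5 kcal/mol for the gap by which the 4-chlorophenyl member would lie below the other, both barriers taken in electronic energy above the separated molecules at ωB97M-V/def2-TZVP//B3LYP-D3(BJ)/def2-SVP in the gas phase, came out 0.5 kcal/mol too small, which counts as a hit. Member against member, the barrier in electronic energy above the separated molecules at ωB97M-V/def2-TZVP//B3LYP-D3(BJ)/def2-SVP in the gas phase of the cyclopropyl member lies 2.0 kcal/mol above that of the 4-chlorophenyl member.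

What do the two transition states look like? The bond orders are of Wiberg's kind, in the IAO basis and the charges are IAO charges, at B3LYP-D3(BJ)/def2-SVP. The transition state is early in both members.

The group on C7 stands beside O9, the atom at which O10-O9 breaks. For that bond, at the transition state of the 4-chlorophenyl member, O10-O9 is further along than C4-O10, and at the transition state of the cyclopropyl member, O10-O9 is further along than C4-O10. O1 is the other neighbour of C7, and for its new bond to H10, at the transition state of the 4-chlorophenyl member, H10-O1 is less advanced than O10-O9, and at the transition state of the cyclopropyl member, O10-O9 is further along than H10-O1. On the alkene side, C2-O10 is further along than H10-O1 at the transition state of the 4-chlorophenyl member, and at the transition state of the cyclopropyl member, H10-O1 is less advanced than C2-O10. At C4, C4-O10 is further along than O10-H10 at the transition state of the 4-chlorophenyl member, and at the transition state of the cyclopropyl member, O10-H10 is less advanced than C4-O10. Between the members, the two members are about the same in the share of its change in bond order that C2-O10 has made, the share of its change in bond order that C4-O10 has made, the share of its change in bond order that H10-O1 has made, the share of its change in bond order that O10-H10 has made, the share of its change in bond order that O10-O9 has made, the charge on C2, the charge on C4, the charge on O10, the charge on H10, the charge on O9 and the charge on O1, all at the transition state.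

At the end of the step stands a reaction energy for the 4-chlorophenyl member of -53.2 kcal/mol in electronic energy between the separate, relaxed molecules of the two sides at ωB97M-V/def2-TZVP//B3LYP-D3(BJ)/def2-SVP in the gas phase. Beside it stands a reaction energy for the cyclopropyl member of -52.2 kcal/mol in electronic energy between the separate, relaxed molecules of the two sides at ωB97M-V/def2-TZVP//B3LYP-D3(BJ)/def2-SVP in the gas phase. Finally, the barrier in electronic energy above the separated molecules at B3LYP-D3(BJ)/def2-SVP in the gas phase for the cyclopropyl member, 12.6 kcal/mol, is higher than that for the 4-chlorophenyl member, 11.4 kcal/mol.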